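`Clc1ccccc1C[C:3]#[CH:7].C[B:5](C)[Cl:6]`

I look at the atoms that will react. C7 is the end carbon of the alkyne and carries one hydrogen. C3 is its partner in the triple bond. C3 carries a methylene group, and that methylene sits on a benzene ring whose neighbouring ring carbon bears a chlorine. On the other molecule, B5 carries two methyl groups and Cl6.

I write the step out: `Clc1ccccc1C[C:3]#[CH:7].C[B:5](C)[Cl:6]>>C[B:5](C)/[CH:7]=[C:3](/Cc1ccccc1Cl)[Cl:6]`.

As drawn, from left to right, this step is a haloboration of an alkyne, boron and the halogen adding to one side over four centres.

Now I read the changes. C7-B5 forms. C3-Cl6 forms. B5-Cl6 breaks. C7-C3 is drawn triple on the left and double on the right. The two methyl groups stay on boron, and the hydrogen stays on C7.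

The saddle point and the minima on both sides were optimised at B3LYP-D3(BJ)/def2-SVP. Every other level is a single point on those geometries. Two things are open. How high is the barrier at each level? And how far does the number differ from level to level? I fix my reference: the setting, unless another is named: electronic energy, B3LYP-D3(BJ)/def2-SVP, the gas phase, with a barrier measured from the separated molecules.

I begin with the level that differs from the geometry's own in the basis set alone. From B3LYP-D3(BJ)/def2-SVP to B3LYP-D3(BJ)/6-31G(d)//B3LYP-D3(BJ)/def2-SVP the barrier, counted from the separated molecules, moves by 0.6 kcal/mol: the two values count as about the same; both barriers are in electronic energy in the gas phase.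

Next comes M06-2X/6-31G(d), on that same basis set. From B3LYP-D3(BJ)/def2-SVP to M06-2X/6-31G(d)//B3LYP-D3(BJ)/def2-SVP the barrier, counted from the separated molecules, rises by 4.2 kcal/mol; both barriers are in electronic energy in the gas phase.

After that I turn to PBE0-D3(BJ)/def2-SVP. From B3LYP-D3(BJ)/def2-SVP to PBE0-D3(BJ)/def2-SVP//B3LYP-D3(BJ)/def2-SVP the barrier, counted from the separated molecules, falls by 2.3 kcal/mol; both barriers are in electronic energy in the gas phase.

One level remains, ωB97X-D/6-311+G(d,p). From B3LYP-D3(BJ)/def2-SVP to ωB97X-D/6-311+G(d,p)//B3LYP-D3(BJ)/def2-SVP the barrier, counted from the separated molecules, rises by 5.2 kcal/mol; both barriers are in electronic energy in the gas phase.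

Those are the shifts. Now I want the barriers themselves, in the same order, with the geometry's own level at the head. In the calculation, on the geometries optimised at B3LYP-D3(BJ)/def2-SVP, the saddle point's and those of the minima on both sides, the barrier in electronic energy above the separated molecules in the gas phase comes to 10.5 kcal/mol at B3LYP-D3(BJ)/def2-SVP, 9.9 kcal/mol at B3LYP-D3(BJ)/6-31G(d), 14.7 kcal/mol at M06-2X/6-31G(d), 8.2 kcal/mol at PBE0-D3(BJ)/def2-SVP and 15.7 kcal/mol at ωB97X-D/6-311+G(d,p).

That leaves the far end of the path. The step trades B5-Cl6 for C7-B5 and C3-Cl6. What does that exchange come to in energy? I take the levels in the same order again. The calculation gives a -17.2 kcal/mol reaction energy at B3LYP-D3(BJ)/def2-SVP in the gas phase, in electronic energy, between the separate, relaxed molecules of the two sides. Next comes a -17.6 kcal/mol reaction energy at B3LYP-D3(BJ)/6-31G(d)//B3LYP-D3(BJ)/def2-SVP in the gas phase, in electronic energy, between the separate, relaxed molecules of the two sides. Then I have a -14.6 kcal/mol reaction energy at M06-2X/6-31G(d)//B3LYP-D3(BJ)/def2-SVP in the gas phase, in electronic energy, between the separate, relaxed molecules of the two sides. Beside it stands a -19.8 kcal/mol reaction energy at PBE0-D3(BJ)/def2-SVP//B3LYP-D3(BJ)/def2-SVP in the gas phase, in electronic energy, between the separate, relaxed molecules of the two sides. The fifth entry is a -13.6 kcal/mol reaction energy at ωB97X-D/6-311+G(d,p)//B3LYP-D3(BJ)/def2-SVP in the gas phase, in electronic energy, between the separate, relaxed molecules of the two sides.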